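Look first at what sits on the reacting atoms in `[F:7][C:4][F:3].CC[C:5]#[C:9]c1cccc(F)c1>>CC[C:5]1=[C:9](c2cccc(F)c2)[C@:4]1([F:7])[F:3]`. C4 carries two fluorines, F3 and F7, and no other group. C5 carries an ethyl group. C9 carries a phenyl ring with a fluorine in the meta position. C5 and C9 are joined by a triple bond, which is drawn as a double bond on the right. The new bonds are C4-C5 and C4-C9. The product is drawn with a three-membered ring.

As drawn, from left to right, this step is an addition of a singlet carbene to an alkyne (a cyclopropene forms).

What would one expect from these structures alone? The forecaster reasoned that lone pairs on the fluorines would stabilize the carbene and make it sluggish. It expected the alkyne to be a poor nucleophile toward that carbene. It thought alkynes would be poorer partners than alkenes. It judged that the ethyl group and the aryl ring would add a little to the barrier. For the overall energy, the forecaster expected two new carbon-carbon bonds to make the step strongly exothermic. It thought the three-membered ring and the stabilized carbene would eat into that gain.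

Before any figure can be trusted, its terms must be fixed: energies are given in electronic energy at ωB97M-V/def2-TZVP//B3LYP-D3(BJ)/def2-SVP in the gas phase, unless something else is named, and a barrier is counted from the separated molecules. How high, then, is the saddle point? The calculation gives a barrier of 5.3 kcal/mol in electronic energy above the separated molecules at ωB97M-V/def2-TZVP//B3LYP-D3(BJ)/def2-SVP in the gas phase. The blind forecast of 14.0 kcal/mol for the barrier in electronic energy above the separated molecules at ωB97M-V/def2-TZVP//B3LYP-D3(BJ)/def2-SVP in the gas phase was 8.7 kcal/mol too high.

Does that figure depend on the kind of energy? Next comes a barrier of 6.2 kcal/mol in electronic energy with zero-point energy above the separated molecules at ωB97M-V/def2-TZVP//B3LYP-D3(BJ)/def2-SVP in the gas phase. The following stop is a barrier of 5.8 kcal/mol in enthalpy above the separated molecules at ωB97M-V/def2-TZVP//B3LYP-D3(BJ)/def2-SVP in the gas phase.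

The quantity of activation on which a rate constant depends is the work it takes, at a given temperature, to bring the molecules up to the saddle point.

Its first value is a barrier of 18.3 kcal/mol in free energy (harmonic, 1 atm) above the separated molecules at ωB97M-V/def2-TZVP//B3LYP-D3(BJ)/def2-SVP in the gas phase. The treatment of low modes is one choice, and it brings a barrier of 18.8 kcal/mol in free energy (low modes after Grimme, 1 atm) above the separated molecules at ωB97M-V/def2-TZVP//B3LYP-D3(BJ)/def2-SVP in the gas phase. The standard state is another, and it brings a barrier of 16.4 kcal/mol in free energy (harmonic, 1 M) above the separated molecules at ωB97M-V/def2-TZVP//B3LYP-D3(BJ)/def2-SVP in the gas phase. Both choices at once give a barrier of 16.9 kcal/mol in free energy (low modes after Grimme, 1 M) above the separated molecules at ωB97M-V/def2-TZVP//B3LYP-D3(BJ)/def2-SVP in the gas phase.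

From where should the count begin? The two partners can also sit in a complex, and that minimum is a starting point of its own. It brings a barrier of 9.0 kcal/mol in electronic energy above the complex of the two partners at ωB97M-V/def2-TZVP//B3LYP-D3(BJ)/def2-SVP in the gas phase. Its free-energy counterpart is a barrier of 11.3 kcal/mol in free energy (harmonic, 1 M) above the complex of the two partners at ωB97M-V/def2-TZVP//B3LYP-D3(BJ)/def2-SVP in the gas phase.

How far apart do the two zeros lie? Counted from the complex of the two partners the barrier in electronic energy at B3LYP-D3(BJ)/def2-SVP in the gas phase is 5.5 kcal/mol higher than counted from the separated molecules. The depth of the complex is no sharp number here: in a double-zeta basis close partners borrow each other's basis functions, and that lowers both the complex and the transition state by a few kcal/mol against the separated molecules.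

Where does the step lead?

The step has a reaction energy of -51.6 kcal/mol in electronic energy between the separate, relaxed molecules of the two sides at ωB97M-V/def2-TZVP//B3LYP-D3(BJ)/def2-SVP in the gas phase. The blind forecast of -45.0 kcal/mol for the reaction energy in electronic energy between the separate, relaxed molecules of the two sides at ωB97M-V/def2-TZVP//B3LYP-D3(BJ)/def2-SVP in the gas phase was 6.6 kcal/mol too high. The path has a reaction energy of -47.2 kcal/mol in electronic energy between the minima at the two ends of the path at ωB97M-V/def2-TZVP//B3LYP-D3(BJ)/def2-SVP in the gas phase. The same path has a reaction energy of -51.2 kcal/mol in electronic energy between the minima at the two ends of the path at B3LYP-D3(BJ)/def2-SVP in the gas phase.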